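What can anyone know about this step before a calculation? The forecaster could see the drawn structures, which bonds change, and the level and medium chosen; it could see no energy, no length and no bond order. The step in front of it is `O=[C:1]1[O:9][C@@H:4]2[CH:5]=[CH:7][C@@:3]1(F)[C:6](CO)=[CH:11]2>>O=[C:1]=[O:9].OC[c:6]1[c:3](F)[cH:7][cH:5][cH:4][cH:11]1`. The step drawn here, read from left to right, is a retro-Diels-Alder loss of carbon dioxide from the bicyclic adduct of a 2-pyrone and an alkyne.

What does the drawing itself settle? C3 carries the fluorine and is bonded to C1, C6 and C7. C4 carries a hydrogen and is bonded to O9, C5 and C11. C1 is the carbonyl carbon, joined to O9, and C6 holds the hydroxymethyl group. C3, C7, C5, C4, C11 and C6 make up a six-membered ring, drawn with double bonds at C7-C5 and C6-C11. C3-C1 and C4-O9 break, so the bridge leaves as carbon dioxide and the ring stays behind as a benzene ring, with the fluorine and the hydroxymethyl group on neighbouring carbons.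

What could be argued from that alone? The forecaster reasoned that both bonds would break at once. It reasoned that a carbon-oxygen bond running in front would put a positive centre next to the fluorine on C3, which fluorine should tolerate poorly, but it misplaced that centre, which would form on C4, across the ring, with charge reaching the ring carbons beside C3 only by delocalisation. It expected C3-C1 to be the longer bond at the transition state, with C4-O9 also stretched but less so. The forecaster argued that both bonds should be clearly stretched because the diene part would have to flatten and the carbonyl carbon would have to start straightening. It concluded that the transition state would be central. The forecaster thought that the new benzene ring and a carbon-carbon bond weakened by fluorine should lower the barrier.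

What has to be known now is the height of the climb. What follows is electronic energy at ωB97M-V/def2-TZVP on geometries from B3LYP-D3(BJ)/def2-SVP in the gas phase wherever nothing else is named, with each barrier counted from the minimum at the reactant end of the path. For this step the calculation arrives at a 17.3 kcal/mol barrier in electronic energy above the minimum at the reactant end of the path at ωB97M-V/def2-TZVP//B3LYP-D3(BJ)/def2-SVP in the gas phase. The blind forecast of 27.0 kcal/mol for the barrier in electronic energy above the minimum at the reactant end of the path at ωB97M-V/def2-TZVP//B3LYP-D3(BJ)/def2-SVP in the gas phase was 9.7 kcal/mol too high. The step as a whole comes to a reaction energy of -51.6 kcal/mol in electronic energy between the minima at the two ends of the path at ωB97M-V/def2-TZVP//B3LYP-D3(BJ)/def2-SVP in the gas phase.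

A barrier says nothing yet about the motion that crosses it, so what does the saddle point look like? The structure at the top of the climb has a single imaginary frequency of 575i cm-1. C3-C1 makes up 44% of the stretching of the two breaking bonds in the imaginary mode, and C4-O9 makes up 56% of the stretching of the two breaking bonds in the imaginary mode.

Which distances belong to that motion? For the carbon-carbon bond, the optimised structures have a C3-C1 distance of 1.56 Å at the reactant end of the path and a C3-C1 distance of 1.74 Å at the transition state. The forecast of 2.25 Å for C3-C1 was 0.51 Å too long. The carbon-oxygen bond comes with a C4-O9 distance of 1.47 Å at the reactant end of the path and a C4-O9 distance of 1.91 Å at the transition state. The forecast of 2.05 Å for C4-O9 was 0.14 Å too long, which counts as a hit.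

Distances between atoms leave a further question open: how much bonding remains in each of these two bonds? Charges are IAO charges and bond orders are Wiberg bond orders in the IAO basis, at B3LYP-D3(BJ)/def2-SVP. At the saddle point the calculation has a bond order of 0.63 for C3-C1 at the transition state and a bond order of 0.47 for C4-O9. The departing unit shows a bond order of 1.40 for O9-C1. And what of the ring that stays? Its bonds around C3 and C5 carry a bond order of 1.08 for C3-C7, a bond order of 1.05 for C3-C6 and a bond order of 1.15 for C5-C4. The remaining ring bonds carry a bond order of 1.17 for C4-C11, a bond order of 1.73 for C7-C5 and a bond order of 1.68 for C6-C11.

How far along is each breaking bond? C3-C1 stands at 27% of its change in bond order, and C4-O9 stands at 47% of its change in bond order. At the transition state, C4-O9 is further along than C3-C1. On average the two breaking bonds stand at 37% of their change in bond order at the transition state, and the pair has a synchronicity of 0.73 at the transition state. One question remains: where on the path does this saddle point stand? The blind forecast that the transition state would be central does not hold: the transition state is early.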